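Take a pencil and mark, by the labels, the bonds that have to be made and the bonds that have to give up order in this reaction: `[N-:3]=[N+:9]=[O:5].COC(=O)[C:7](CO)=[CH2:2]>>COC(=O)[C@@:7]1(CO)[N:3]=[N:9][O:5][CH2:2]1`. As drawn, from left to right, this step is a 1,3-dipolar cycloaddition of nitrous oxide to an alkene.

Which bonds have to be made? O5-C2 and N3-C7: two bonds form. Which have to be broken outright? None, as drawn: every pair of atoms joined on the left stays joined on the right. What changes between atoms already joined? O5-N9 drops to a single bond, and C2-C7 drops to a single bond. N3 and N9 are drawn with a double bond on both sides of the arrow.

Now, what are you looking at on the left? One molecule is a chain of three atoms, N3, N9 and O5, with double bonds along it. N9 bears the formal positive charge, N3 bears the formal negative charge, and O5 bears none. The other molecule is an alkene with two different ends. C2 is a bare methylene end with its two hydrogens. C7 holds no hydrogen and bears a methyl ester group and a hydroxymethyl group, and neither group has a bond on the list of changes.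

Which end meets which? O5 takes the methylene C2, and N3 takes the substituted C7. At the saddle point the reacting atoms form a ring of five atoms.

And what is new in the product? A five-membered ring closed by the two new bonds, with the formal charges gone. C7 now bears four different neighbours and is drawn with a defined configuration.

The geometries come from B3LYP-D3(BJ)/def2-SVP; the barriers, electronic energies in the gas phase, count from the separated molecules. From B3LYP-D3(BJ)/def2-SVP to ωB97M-V/def2-TZVP this step's barrier goes from 23.1 kcal/mol to 27.8 kcal/mol: by +4.7 kcal/mol. Of its class 75 steps are computed alike: for them that move has a median of +4.9 kcal/mol, and eight of ten lie between +3.8 kcal/mol and +5.8 kcal/mol: this step lies inside that span. For a next step of this class computed alike: add the class's median to the barrier at B3LYP-D3(BJ)/def2-SVP and allow for 1.1 kcal/mol: so near the sum came to the barrier at ωB97M-V/def2-TZVP in eight of ten or more of these steps. For this step the sum is 28.0 kcal/mol and the barrier at ωB97M-V/def2-TZVP 27.8 kcal/mol: 0.2 kcal/mol apart, within the allowance.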